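Let us put the fork on the board. Both paths start from the same two molecules, the diazo ketone `CC(=O)[CH:2]=[N+:5]=[N-:9]` and the alkyne `COC[C:7]#[CH:4]`. In the diazo ketone, C2 carries the acetyl group and is bonded to N5, and N5 is bonded to the terminal nitrogen, N9. In the alkyne, C7 carries the methoxymethyl group and C4 carries a hydrogen.

We draw the substituted carbon at nitrogen path as `CC(=O)[CH:2]=[N+:5]=[N-:9].COC[C:7]#[CH:4]>>COC[C:7]1=[CH:4][C@H:2](C(C)=O)[N:5]=[N:9]1`. Here C2-C4 forms and N9-C7 forms. The methoxymethyl carbon ends up bonded to nitrogen, and the ring carbon bearing the acetyl group is bonded to C4.

Beside it we draw the substituted carbon at carbon path as `CC(=O)[CH:2]=[N+:5]=[N-:9].COC[C:7]#[CH:4]>>COC[C:7]1=[CH:4][N:9]=[N:5][C@H:2]1C(C)=O`. Now the pairing is swapped: C2-C7 forms and N9-C4 forms. The methoxymethyl carbon ends up next to the carbon bearing the acetyl group, and the carbon with the hydrogen is bonded to nitrogen.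

Each path makes two new bonds and closes a five-membered ring from C2, N5, N9 and the two alkyne carbons. In each product C2-N5 drops to a single bond, and C4-C7 drops from a triple to a double bond. The paths differ in one thing alone, which end of the diazo unit meets which end of the alkyne.

That leaves us some open questions. How high is each saddle point? Which pairing has the lower barrier? How evenly are the two new bonds made on each path? And what, atom by atom, separates the two transition states?

Both transition states have the reacting atoms in a ring of five atoms, and both are s-trans: the carbonyl oxygen lies on the side of its bond to C2 away from the double bond C2-N5.

We want charges and bond orders for these atoms, and here bond orders are Wiberg bond orders in the IAO basis and charges are IAO charges, at B3LYP-D3(BJ)/def2-SVP. Take the substituted carbon at nitrogen path. The calculation places -0.24 e on C4 at the transition state of the substituted carbon at nitrogen path, next to -0.08 e on C7 and -0.08 e on N9. Now the substituted carbon at carbon path, whose saddle point carries -0.24 e on C4 at the transition state of the substituted carbon at carbon path, next to -0.06 e on C7 and -0.06 e on N9.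

Next come the heights, and for these unless the sentence names something else, read every energy as electronic energy at ωB97M-V/def2-TZVP on geometries from B3LYP-D3(BJ)/def2-SVP in the gas phase and every barrier as measured from the separated molecules. Setting the two saddle points beside each other, going from the substituted carbon at nitrogen path to the substituted carbon at carbon path raises the barrier in electronic energy above the separated molecules at ωB97M-V/def2-TZVP//B3LYP-D3(BJ)/def2-SVP in the gas phase by 1.1 kcal/mol, from 16.6 kcal/mol to 17.7 kcal/mol. The substituted carbon at nitrogen path is favoured over the substituted carbon at carbon path, of the paths computed.

What differs between the two transition states? We begin with the balance of the new bonds, and in the calculation the synchronicity at the transition state of the substituted carbon at carbon path, 0.99, is larger than that at the transition state of the substituted carbon at nitrogen path, 0.86. Bond by bond, at the transition state of the substituted carbon at carbon path, C2-C7 and N9-C4 are about equally far along.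

Where do the saddle points stand along their paths? The transition state is early in both paths, and the two paths are about the same in the mean share of their change in bond order that the two forming bonds have made and the charge on C2, all at the transition state.

And what of the two products at the far side? The reaction energy in electronic energy between the separate, relaxed molecules of the two sides at ωB97M-V/def2-TZVP//B3LYP-D3(BJ)/def2-SVP in the gas phase on the substituted carbon at nitrogen path, -50.2 kcal/mol, and that on the substituted carbon at carbon path, -51.0 kcal/mol, are about the same.

Finally, we look at the two saddle points once again: the barrier in electronic energy above the separated molecules at B3LYP-D3(BJ)/def2-SVP in the gas phase on the substituted carbon at nitrogen path, 13.0 kcal/mol, and that on the substituted carbon at carbon path, 13.5 kcal/mol, are about the same.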